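The drawn reaction is `c1ccccc1C#Cc1ccc(CNC(=O)N[C@@H](C(NO)=O)[C@H]([OH:9])C)cc1.[C:8](=O)([n+:6]1ccn(C)c1)C.[O-:3]C(C)=O>>c1c(C#Cc2ccc(cc2)CNC(=O)N[C@@H](C(NO)=O)[C@@H](C)[O:9][C:8](C)=O)cccc1.C(C)(=O)[OH:3].Cn1c[n:6]cc1`. In the substrate, O9 is a secondary hydroxyl oxygen carrying H9. Its carbon bears a methyl group and is joined to the carbon that carries the urea nitrogen and the hydroxamic acid group. In the acetyl methylimidazolium, the acetyl carbon C8 is bonded to ring nitrogen N6, and the ring carries the positive charge. The acetate carries its negative charge on O3. The O9-C8 bond forms and the C8-N6 bond breaks. The O9-H9 bond breaks and the H9-O3 bond forms. In the products the acetyl group stands on O9, the former H9 stands on O3, and the ring is neutral. The change drawn is an acyl transfer from an acyl imidazolium ion to an alcohol, with a carboxylate taking the proton.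

How high should the barrier be? The forecaster was given the drawings, the changing bonds, the method and the questions, and no number. The forecaster reasoned that C8 should be a very strong electrophile because of the positive charge on the ring. The neutral ring should also be an excellent leaving group. The main cost should lie in pulling the tight ion pair into the arrangement needed for O9 to reach C8 and for the carbonyl to pyramidalise. The forecaster expected acetate to be a strong base and to give O9 strong alkoxide character. The forecaster reasoned that this character should ease the barrier. The neutralisation of charge should give a strong driving force.

And how long should the two bonds at C8 be at the saddle point? The forecaster reasoned that the driving force should make the transition state fairly early for carbon-oxygen bond formation. O9-C8 should then stay long at that point. The forecaster reasoned that C8-N6 should be stretched from its resting length because the tetrahedral carbon should hold the cationic leaving group only weakly.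

How high is the barrier, then? OrbMol v2 (a neural network potential) supplied both geometries and energies. The potential stands in for ωB97M-V with def2-TZVPD. Every electronic energy holds a correction from a small network trained on similar steps at the potential's target DFT level. The measure is gas-phase electronic energy, from the reactant-side minimum; at the start of the path the molecules lie together as a single complex. The step as drawn comes with an activation barrier of 11.8 kcal/mol; the blind forecast of 11.0 kcal/mol for the barrier lies 0.8 kcal/mol under the calculated value. A single arrangement and conformer of the partners was followed, and a lower one may exist.

What is the energy balance between the two sides? The step has a reaction energy of -23.2 kcal/mol, from one end of the path to the other, with the products still together as one complex.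

What does the new bond to O9 look like? Wiberg bond orders were taken from GFN2-xTB. The ester group of the product has O9-C8 measuring 1.35 Å at the product end of the path. The saddle point has an O9-C8 bond order of 0.35 in the transition state and O9-C8 measuring 1.91 Å in the transition state. For this forming bond, the guess of 1.75 Å for O9-C8 is 0.16 Å shorter than the calculated value.

Where does H9 stand at the transition state? On the side of the substrate, the computation finds an O9-H9 distance of 0.99 Å at the path's reactant end and O9-H9 measuring 1.25 Å in the transition structure. The bond order there is given by an O9-H9 bond order of 0.34. On the side of the acetate, the transition state shows an H9-O3 bond order of 0.49 and H9-O3 measuring 1.16 Å at the transition state. The acid among the products has H9-O3 at 1.02 Å at the end of the path.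

What remains is the bond between the acetyl carbon and the ring. The acetyl methylimidazolium has C8-N6 at 1.46 Å at the start of the path. The saddle point shows a C8-N6 bond order of 0.81 in the transition structure and C8-N6 measuring 1.52 Å at the saddle point. The forecast of 1.62 Å for C8-N6 is 0.10 Å longer than the calculated value. Zero-point energy is missing from the electronic energies, while a hydrogen moves in this step. The drawing leaves out a hydrogen bond from the former H9 to N6, present at the end. Not drawn is a hydrogen bond at all three points, from a hydrogen on nitrogen that stays on its atom to an oxygen (two bonds from O3). At the end of this path the imidazole has left the carbon; a shallow tetrahedral adduct on the way is not ruled out at the reference level.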